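Which groups sit on the reacting atoms of `C[C:1](=[S:4])[O:6][c:8]1ccc(C=O)cc1>>C[C:1]([S:4][c:8]1ccc(C=O)cc1)=[O:6]`? C1 is a thiocarbonyl carbon: it carries a methyl group, a double bond to S4 and a single bond to O6. O6 joins C1 to C8, a carbon of a benzene ring. The two ring carbons beside C8 carry hydrogen, and the ring carbon opposite C8 carries a formyl group. S4 is bonded to C1 alone.

As drawn, from left to right, this step is a 1,3 shift of an aryl group from oxygen to sulfur in O-aryl thiono compounds.

Which bonds change between these atoms? C8-O6 breaks and C8-S4 forms. O6-C1 rises to a double bond, and C1-S4 drops to a single bond.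

What is new in the product? S4 now bridges C1 and C8, and C8 bears S4 where it bore O6. O6 is now a carbonyl oxygen bonded to C1 alone.

On geometries from B3LYP-D3(BJ)/def2-SVP throughout: electronic energies in the gas phase, with barriers from the reactant at its lowest located minimum.

From M06-2X/def2-TZVP to ωB97M-V/def2-TZVP this step's barrier goes from 43.7 kcal/mol to 41.2 kcal/mol: by -2.5 kcal/mol.

That move has a median of -2.6 kcal/mol in its class (253 steps computed alike) and runs from -2.8 kcal/mol to -2.4 kcal/mol in eight of ten: this step lies inside that span.

For a next step computed alike, put the ωB97M-V/def2-TZVP barrier at the M06-2X/def2-TZVP barrier plus the class's median, allowance 0.2 kcal/mol: it held in eight of ten or more of these steps.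

If nothing is added, this step's barrier at M06-2X/def2-TZVP is 2.5 kcal/mol off the one at ωB97M-V/def2-TZVP; once the median is added the distance is 0.1 kcal/mol (the sum: 41.1 kcal/mol): within the allowance.

This step is itself among the 253 steps counted.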